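Student: What happens, bond by bond, in `CC(=O)[N-:5]/[N+:9](C)=[N:8]/C.C1C[CH:2]=[CH:3]O1>>CC(=O)[N:5]1[N:9](C)[N:8](C)[C@@H:2]2CCO[C@H:3]12`?

Tutor: Let us begin with the groups on the reacting atoms as drawn. N5 carries the formal negative charge and an acetyl group. N9, the middle atom of the chain of three nitrogens, carries the formal positive charge and a methyl group. N8, at the other end of the chain, carries a second methyl group and is drawn with a double bond to N9. In the other partner, C2 and C3 are joined by a double bond inside a ring of five atoms. Each of these two carbons bears one hydrogen. C3 stands next to the ring oxygen, and C2 stands next to a ring methylene group.

The step drawn here, read from left to right, is a 1,3-dipolar cycloaddition of an azimine to an alkene.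

Now read the right-hand side of the reaction. N8-C2 and N5-C3 are new bonds. The methyl-bearing end of the chain is attached to C2, and the acetyl-bearing end is attached to C3, the carbon next to the ring oxygen. A new ring of five atoms closes through N5, N9, N8, C2 and C3, and it shares C2-C3 with the old ring. N8-N9 drops to a single bond, and C2-C3 drops to a single bond. The formal charges of the chain are gone from the drawing.

The path followed here is the exo one, and at the transition state the reacting atoms form a ring of five atoms. The path has a single stage.

We need two conventions for the numbers. What follows is electronic energy at B3LYP-D3(BJ)/def2-SVP in the gas phase, with each barrier counted from the complex of the two partners, wherever nothing else is named. Also, the bond orders are of Wiberg's kind, in the IAO basis.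

Take the distances between N8 and C2 and between N5 and C3. At 3% of the stretch of the path in which the bonds change, the electronic energy at B3LYP-D3(BJ)/def2-SVP in the gas phase is 5.4 kcal/mol above the complex of the two partners, with N8-C2 at 2.68 Å (bond order 0.06), N5-C3 at 2.66 Å (0.05).

Where does the transition state lie? The transition state lies at 46% of the stretch of the path in which the bonds change.

How high is the barrier at that point? The calculation finds a barrier that comes to 11.5 kcal/mol above the complex of the two partners, in electronic energy at B3LYP-D3(BJ)/def2-SVP in the gas phase. Beside it stands a barrier that comes to 16.5 kcal/mol above the complex of the two partners, in electronic energy at ωB97M-V/def2-TZVP//B3LYP-D3(BJ)/def2-SVP in the gas phase.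

How far have the two new bonds come at the transition state? The two forming bonds have made 34% of their change in bond order at the transition state, on average: by that measure (under 40% early, over 60% late) it is early; where it lies on the way, in per cent of the stretch, is another measure.

Turn now to N8-C2 and N5-C3 at the next point of interest. At 49% of the stretch of the path in which the bonds change, the electronic energy at B3LYP-D3(BJ)/def2-SVP in the gas phase is 11.3 kcal/mol above the complex of the two partners, with N8-C2 at 2.08 Å (bond order 0.43), N5-C3 at 2.18 Å (0.31).

At 49% of that stretch the path is not yet at its end: the energy there lies 45.1 kcal/mol above the minimum at the product end of the path. The step as a whole has a reaction energy that comes to -33.8 kcal/mol between the minima at the two ends of the path, in electronic energy at B3LYP-D3(BJ)/def2-SVP in the gas phase.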